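The forecaster had the drawn structures, the list of bonds that change, the method and the medium. It had no geometry, no energy and no bond order from the calculation. The reactant is `C[N+](=O)[O-]`, written with labels as `[O:6]=[N+:4]([O-:8])[CH3:1]`. A methyl carbon, C1, is bonded to a formally cationic nitrogen, N4, which carries the two oxygens O6 and O8. The product is `[CH3:1][O:8][N:4]=[O:6]`, where the methyl group stands on O8 and N4 is drawn neutral.

What has to happen can be read off the drawings. C1-N4 breaks. C1-O8 forms. The methyl group moves from the nitrogen to the neighbouring oxygen, and C1, N4 and O8 make up a ring of three atoms at the transition state, with O6 outside it.

What would that transition state look like? The forecaster reasoned that a saturated methyl carbon has only one orbital to offer. It should therefore let go of nitrogen in part before it could reach oxygen. The forecaster pictured both changing bonds as stretched at the saddle point, with the distance to nitrogen expected to be the slightly greater of the two.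

How high should the barrier be? The forecaster argued that the bond to nitrogen is strong and that the new bond to oxygen would give back only a small part of the cost at the saddle point. It expected a barrier that would approach the cost of breaking that bond outright but should stay below it.

Where on the path should the saddle point lie? The forecaster judged that the breaking bond would be stretched by a large part of its reactant length and that the forming bond would still be away from its product value. It concluded that the two would be about equally developed, so that the saddle point should be called central.

Now the geometry of the optimised structures. The bond to nitrogen starts with C1-N4 at 1.50 Å at the reactant end of the path. At the saddle point the calculation finds C1-N4 at 1.97 Å at the transition state. For this distance, the forecast of 2.02 Å for C1-N4 is 0.05 Å longer than the calculated value and counts as a hit.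

The new bond comes next. The same structure has C1-O8 at 2.01 Å, and the path ends with C1-O8 at 1.42 Å at the product end of the path. The blind forecast of 2.00 Å for C1-O8 at the transition state is 0.01 Å shorter than the calculated value and counts as a hit.

That this structure is a saddle point is seen in a single imaginary frequency of 830i cm-1. Within that mode, C1-O8 makes up 78% of the stretching of the two forming and breaking bonds in the imaginary mode.

How far have the bonds come in terms of bond order? A word on the quantities used: charges are IAO charges and bond orders are Wiberg bond orders in the IAO basis, at B3LYP-D3(BJ)/def2-SVP. The saddle point shows a bond order of 0.38 for C1-N4 at the transition state and a bond order of 0.34 for C1-O8. In terms of progress, C1-N4 has made 59% of its change in bond order, while C1-O8 has made 31% of its change in bond order. Also, on average the two forming and breaking bonds stand at 45% of their change in bond order. On the place of the saddle point along the path: the blind forecast that the transition state would be central holds: the saddle point is central.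

The two bonds from nitrogen to oxygen are part of the change as well. They stand at a bond order of 1.39 for O8-N4 at the transition state and a bond order of 1.66 for N4-O6.

The energy remains. As a convention, barriers are counted from the minimum at the reactant end of the path; unless something else is named they are given in electronic energy, in the gas phase, at ωB97M-V/def2-TZVP//B3LYP-D3(BJ)/def2-SVP. The two ends of the path are separated by a reaction energy of 2.7 kcal/mol in electronic energy between the minima at the two ends of the path at ωB97M-V/def2-TZVP//B3LYP-D3(BJ)/def2-SVP in the gas phase. The climb to the three-atom ring comes out as a 70.8 kcal/mol barrier in electronic energy above the minimum at the reactant end of the path at ωB97M-V/def2-TZVP//B3LYP-D3(BJ)/def2-SVP in the gas phase. Set against that number, the blind forecast of 64.0 kcal/mol for the barrier in electronic energy above the minimum at the reactant end of the path at ωB97M-V/def2-TZVP//B3LYP-D3(BJ)/def2-SVP in the gas phase lies 6.8 kcal/mol under the calculated value.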